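Student: In this elimination, which atom of the sulfinyl group, the sulfur or the oxygen, changes its charge most on the way to the transition state?

Tutor: Look at the drawing.

`CC(=O)O[CH2:1][CH2:2][S@:8](C)=[O:6]>>CC(=O)O[CH:1]=[CH2:2].C[S:8][OH:6]`

The reactant `CC(=O)O[CH2:1][CH2:2][S@:8](C)=[O:6]` is an acetate ester whose two-carbon chain ends in a methyl sulfinyl group. The products are the vinyl ester `CC(=O)O[CH:1]=[CH2:2]` and the small sulfur acid `C[S:8][OH:6]`. H1-O6 forms, while H1-C1 and C2-S8 break. As for the far side of the path, where the path ends, the product molecules lie side by side in one complex.

The IAO charges on the named atoms, at B3LYP-D3(BJ)/def2-SVP, in e, each at the reactant end of the path, at the transition state and at the product end: H1 0.16, 0.23, 0.35; C1 -0.04, -0.09, 0.06; C2 -0.38, -0.28, -0.34; S8 1.05, 0.65, 0.33; O6 -0.88, -0.68, -0.64.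

S8 is the sulfur of the sulfinyl group, joined to a methyl group, to O6 and to the chain carbon C2, and on the way to the transition state S8 has become more negative by 0.40 e: the largest such shift among the named atoms. S8 is no end of H1-O6 or H1-C1, and it sits next to H1-O6 through O6. O6 is the oxygen drawn with a double bond to that sulfur, and in the product it holds the former H1; among the named atoms O6 has become more positive by 0.20 e on the way to the transition state, more than any other. Of the whole shift in charge on the named atoms about half lies before the transition state.

Again reactant end, transition state, product end of the path: the Wiberg orders (IAO basis, at B3LYP-D3(BJ)/def2-SVP) of the bonds that change, besides S8-O6, which goes from double to single in the drawing: H1-O6 0.01, 0.42, 0.84; H1-C1 0.92, 0.46, 0.02; C2-S8 0.84, 0.42, 0.00; C1-C2 1.03, 1.36, 1.89.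

A synchronicity of 1 would mean that the bonds that form or break (H1-O6, H1-C1 and C2-S8) have all gone through the same share of their change in bond order at the transition state; it is 0.99, and the bonds that only change their order are not counted in it. H1 is the hydrogen on C1, the chain carbon that bears the acetate oxygen, and H1-O6 and H1-C1 make up 51% and 49% of the stretching of the three forming and breaking bonds in the transition state's imaginary mode (1229i cm-1): the largest shares.

For the passage of H1 from the carbon chain to the sulfinyl oxygen, the calculation gives a barrier in electronic energy above the reactant at its lowest located minimum at ωB97M-V/def2-TZVP//B3LYP-D3(BJ)/def2-SVP in the gas phase that comes to 39.0 kcal/mol.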